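Two new bonds have to be made in `CC(C)(C)C=[C:9]=[O:8].CO[CH:7]=[C:4]=O>>CO[C@@H:7]1/[C:9](=C/C(C)(C)C)[O:8][C:4]1=O`, C7-C9 and C4-O8, while C7-C4 and C9-O8 each drop to a single bond. The step drawn here, read from left to right, is a [2+2] cycloaddition of two ketenes to a 4-alkylidene beta-lactone (the diketene type).

One ketene is `CC(C)(C)C=[C:9]=[O:8]`. Its central carbon, C9, is doubly bonded to O8 on one side and on the other to a carbon that carries one hydrogen and a tert-butyl group. The other ketene is `CO[CH:7]=[C:4]=O`, and here the labels fall differently. C7 is the end carbon of the cumulated unit, carrying one hydrogen and a methoxy group, and C4 is the central carbon, doubly bonded to C7 and to an oxygen that bears no label.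

The two molecules thus take part through different pairs of atoms. The ketene with the tert-butyl group reacts at its central carbon and its oxygen, C9 and O8, and its end carbon keeps the double bond to C9. The methoxy-bearing ketene reacts at its two carbons, C7 and C4, and the unlabelled oxygen stays doubly bonded to C4. C7 is joined to C9 and C4 to O8, so a ring closes through C7, C9, O8 and C4.

The drawn product is `CO[C@@H:7]1/[C:9](=C/C(C)(C)C)[O:8][C:4]1=O`, with a ring of four atoms: three carbons and one oxygen. In it, C4 is the carbonyl carbon of the ring, bonded to O8 and C7. C9 is bonded to O8 and C7 and carries, outside the ring, a double bond to the carbon with the tert-butyl group. C7 is now a saturated ring carbon, drawn with a defined configuration, and it holds the methoxy group and one hydrogen.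

At the reacting atoms, then, the substituents stand as follows. The methoxy oxygen sits directly on C7, and the tert-butyl group sits one carbon away from C9. C4 and C9 carry no hydrogen, and O8 carries no substituent. A path was followed from the saddle point down to both ends, one end holding the two ketenes and the other the product. How far have C7-C9 and C4-O8 come at that saddle point?

How far a bond has come means the share that it has made of its change in Wiberg bond order between the path's two ends; energies are electronic, at B3LYP-D3(BJ)/def2-SVP, in the gas phase, counted from the complex of the two partners. 17.2 kcal/mol up to the saddle point, -32.7 kcal/mol from end to end of the path. The saddle point has C7-C9 at 1.97 Å (bond order 0.39) and C4-O8 at 2.35 Å (bond order 0.14). 27%: so far, on the mean, the two forming bonds have come at the saddle point; over 251 steps of the class, computed alike, the median is 33%, and the middle eight tenths run from 26% to 44%: this step lies at the lower edge of that span, within a point of its end. Cut in two at their median reaction energy, -30.8 kcal/mol, these steps part so: the more downhill half has its saddle points at a median of 28%, the other half at 39%: in this class the bonds have come less far at the saddle points of the more downhill steps; this step is of the more downhill half. Its class beside two others computed alike, in the order of their median reaction energies; each gives that median and the median of how far the bonds have come at the saddle points: 145 steps of the kind a 1,3-dipolar cycloaddition of an azide to an alkyne: -66.6 kcal/mol, 22%; this step's own class, 251 steps: -30.8 kcal/mol, 33%; 67 steps of the kind a [1,7]-sigmatropic hydrogen shift: -3.7 kcal/mol, 49%. Over the steps of this step's class the bond in C7-C9's place is the further along at the saddle point in 97 of every 100, the one in C4-O8's place in 0; in 3 the two are level or no call can be made; in this step C7-C9 is the further along. A next step of this step's class has 11 points to allow for around the class's median: eight of ten or more of its steps keep within that; less far the more downhill that next step is.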